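Let us start at the reactant end of the path, where every bond is still as drawn. Here is the whole step on one line, and I want you to read it slowly: `CS(=O)(=O)[N:5]=[N+:1]=[N-:8].c1cc([C:9]#[CH:6])co1>>CS(=O)(=O)[n:5]1[n:1][n:8][cH:6][c:9]1-c1ccoc1`. As drawn, from left to right, this step is a 1,3-dipolar cycloaddition of an azide to an alkyne.

What do you see on the left? In `CS(=O)(=O)[N:5]=[N+:1]=[N-:8]` three nitrogens stand in a chain, N5, N1 and N8, with the methanesulfonyl group on N5. As drawn, N1 carries a formal positive charge and N8 a formal negative one. The other partner is `c1cc([C:9]#[CH:6])co1`: a triple bond joins C9 and C6, the furan ring stands on C9, and C6 carries a hydrogen.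

Now read the right side, `CS(=O)(=O)[n:5]1[n:1][n:8][cH:6][c:9]1-c1ccoc1`. What is new there? Two bonds form, N5-C9 and N8-C6. You can trace the new ring along N5, N1, N8, C6 and C9, and count five atoms in it. The methanesulfonyl group stays on N5 and the furan ring stays on C9. N1 takes no new partner at all; it stands in the middle of the chain on both sides of the arrow.

Before we walk along the path, you need the terms of the count. Unless something else is named, an energy here is an electronic energy at B3LYP-D3(BJ)/def2-SVP in the gas phase and a barrier is counted from the complex of the two partners. By bond order is meant the Wiberg bond order in the IAO basis, by charge the IAO charge.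

Look at the two pairs of atoms that the new bonds will join, N5 with C9 and N8 with C6: the point at 3% of the stretch of the path in which the bonds change has an electronic energy at B3LYP-D3(BJ)/def2-SVP in the gas phase of 15.0 kcal/mol above the complex of the two partners, with 2.52 Å for N5-C9 (bond order 0.06), 2.39 Å for N8-C6 (0.09). Keep N5-C9 and N8-C6 in view from here on.

How high is the barrier? The calculation gives a 21.4 kcal/mol barrier above the complex of the two partners, in electronic energy at B3LYP-D3(BJ)/def2-SVP in the gas phase. Right beside it stands a 26.3 kcal/mol barrier above the complex of the two partners, in electronic energy at ωB97M-V/def2-TZVP//B3LYP-D3(BJ)/def2-SVP in the gas phase.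

By the bond orders, how far along the way does the transition state stand? Early or late is judged here by the bond orders: on average the two forming bonds have come 23% of their way at the transition state (early under 40%, late over 60%), which makes it early; the place on the way, in per cent of the stretch, is a second measure.

And where does the transition state lie on the path, and what are N5-C9 and N8-C6 there? The point at 28% of the stretch of the path in which the bonds change has an electronic energy at B3LYP-D3(BJ)/def2-SVP in the gas phase of 21.4 kcal/mol above the complex of the two partners, with 2.32 Å for N5-C9 (bond order 0.21), 2.04 Å for N8-C6 (0.38). At 28% of that stretch the path is not yet at its end: the energy there lies 78.4 kcal/mol above the minimum at the product end of the path. The whole step carries a reaction energy that comes to -57.0 kcal/mol between the minima at the two ends of the path, in electronic energy at B3LYP-D3(BJ)/def2-SVP in the gas phase.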